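What does the transition state of this step look like, and how high is its barrier: `C[C@@H](CC(=O)N[C@H]1CCOC1=O)[OH:6].Cn1cc[n+:1]([C:4](C)=O)c1.CC(C)C(=O)[O-:2]>>C[C@@H](CC(=O)N[C@H]1CCOC1=O)[O:6][C:4](C)=O.CC(C)C(=O)[OH:2].Cn1cc[n:1]c1`?

Let us read the drawing together, one reacting atom at a time. O6 carries H6 and sits on a secondary carbon. That carbon bears a methyl group and a methylene group, and the methylene group is joined to an amide. The amide nitrogen sits on a five-membered ring ester. C4 carries a methyl group and a carbonyl oxygen, and it is bonded to N1 of the methylimidazolium ring, where the formal positive charge is drawn. O2 is the carboxylate oxygen of the isobutyrate, with the formal negative charge. Across the arrow, O6-C4 forms and H6-O2 forms, while C4-N1 breaks and O6-H6 breaks.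

In kind, the step is an acyl transfer from an acyl imidazolium ion to an alcohol, with a carboxylate taking the proton.

What might one expect from these structures? The forecaster had the drawings, the bonds that change, the method and the questions, but no number. The forecaster reasoned that the positive ring nitrogen would make C4 highly electrophilic and the ring an excellent leaving group. It reasoned that a bare carboxylate in the gas phase should be a powerful base and should pull strongly on the hydroxyl proton. The forecaster expected the reactants to lie together as a tightly bound ion pair. It argued that this electrostatic well should offset the intrinsic reactivity, so the barrier should not vanish. The forecaster thought that developing alkoxide character would drive attack on C4, so the proton should have largely moved to O2 at the saddle. It expected a short H6-O2 distance there. The forecaster expected C4-N1 to be clearly stretched, and it reasoned that this weak bond to a very good leaving group should remain unbroken in a nearly tetrahedral arrangement.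

Now we can look at the saddle point itself. The computed structure shows O6-C4 of length 1.86 Å and H6-O2 at 1.15 Å and C4-N1 at 1.52 Å and O6-H6 at 1.27 Å in the transition structure. The forecast of 1.15 Å for H6-O2 is exactly the calculated value. For the bond to the ring, the forecast of 1.70 Å for C4-N1 is 0.18 Å longer than the calculated value.

Set these lengths beside the two sides of the step. The reactant has C4-N1 of length 1.46 Å at the path's reactant end and an O6-H6 distance of 0.99 Å at the path's reactant end. The product has O6-C4 at 1.35 Å in the path's last minimum and an H6-O2 distance of 1.03 Å at the end of the path.

Lengths are one measure, and bond orders are another. The bond orders are Wiberg's, by GFN2-xTB. Around O6, the computation shows an O6-C4 bond order of 0.40 at the saddle and an O6-H6 bond order of 0.34. Around O2 and N1, the same structure shows an H6-O2 bond order of 0.49 and a C4-N1 bond order of 0.81.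

That leaves your second question, the energy. The origin of energies and structures is OrbMol v2, a neural network potential. The potential was fitted to ωB97M-V/def2-TZVPD. Electronic energies were corrected by a small network trained on similar steps at the potential's target DFT level. The scale is gas-phase electronic energy, from the minimum at the start of the path; at the start of the path the molecules lie together as a single complex. This step has a 10.1 kcal/mol barrier. The blind guess of 10.0 kcal/mol for the barrier lies 0.1 kcal/mol under the calculated value. For the step as a whole, the computation shows a -19.0 kcal/mol reaction energy between the minima at either end, the products staying together as one complex. Just one starting conformer and arrangement of the partners was followed. Zero-point energy is not part of the electronic energies, and a hydrogen moves in this step. Not drawn is a hydrogen bond at the end, from the former H6 to N1. The drawing leaves out a hydrogen bond from a hydrogen on nitrogen that stays on its atom to an oxygen (two bonds from O2), present at all three points. The path ends with the imidazole off the carbon, and a shallow adduct in between cannot be ruled out at the reference level.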